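What can be read off the drawing alone? The reactant `CN(C)C(=O)[C@H:3]1[CH2:5][C:9](=O)[N:8]1C` is a four-membered ring made of C3, C5, C9 and N8. C3 bears a hydrogen and the dimethylamide group. C5 is a plain methylene. C9 carries the ring carbonyl oxygen, and N8 carries a methyl group. The products are `CN(C)C(=O)[CH:3]=[CH2:5]` and `C[N:8]=[C:9]=O`. To get there, C3-N8 breaks and C5-C9 breaks. The C5-C3 bond rises to a double bond, and N8-C9 rises to a double bond. The path followed is the one in which, at the saddle point, the dimethylamide carbonyl is s-cis to the forming C5-C3 double bond.

What would someone say who had only these drawings? The forecaster reasoned that a ring of this kind should not let go of both bonds evenly. It reasoned that the sequence would be decided by what each fragment could stabilise. Cutting at C3 would leave a reactive site next to the dimethylamide carbonyl, and the forecaster thought that this site would be stabilised by conjugation. The forecaster argued that N8 would meanwhile stay an amide nitrogen on C9. The other sequence would leave a bare methylene site on C5 and an acyl-type site on C9, which the forecaster judged the poorer choice. It therefore expected C3-N8 to stretch ahead of C5-C9. The forecaster thought that the ring would have to open a good way before the isocyanate could take shape, so the saddle point should come late. The forecaster concluded that such uneven breaking would amount to a path in two stages through a single saddle point. For the height of the climb, the forecaster guessed a value of the kind it associated with thermal fragmentation of such rings.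

Before any of this can be tested, two conventions have to be fixed. On energies: unless something else is named, an energy here is an electronic energy at B3LYP-D3(BJ)/def2-SVP in the gas phase, and a barrier is counted from the minimum at the reactant end of the path. On bonds: by bond order is meant the Wiberg bond order in the IAO basis, by charge the IAO charge.

Where do the two ring bonds stand near the start of the stretch? 3% into the stretch of the path in which the bonds change, the electronic energy at B3LYP-D3(BJ)/def2-SVP in the gas phase stands at 19.7 kcal/mol above the minimum at the reactant end of the path; C5-C9 is 1.52 Å long (bond order 0.92), C3-N8 is 1.70 Å long (0.86).

The next thing to know is when each of the two breaking bonds is midway. C3-N8 reaches half of its change at 46% of the stretch of the path in which the bonds change, and C5-C9 reaches half of its change at 67% of that stretch. On the sequence, then: the blind forecast that C3-N8 would change before C5-C9 along the path holds: along the path C5-C9 lags behind C3-N8.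

And where on this scale is the top? According to the calculation, the transition state lies at 67% of the stretch of the path in which the bonds change. The blind forecast that the transition state would be late holds: judged by how far the bond changes have come, the transition state is late.

What is left of the ring just beyond the top? The lengths and bond orders of both bonds are the things to look at there. 75% into the stretch of the path in which the bonds change, the electronic energy at B3LYP-D3(BJ)/def2-SVP in the gas phase stands at 52.3 kcal/mol above the minimum at the reactant end of the path; C5-C9 is 1.98 Å long (bond order 0.32), C3-N8 is 2.33 Å long (0.09).

Does the path pause anywhere between the two breakings? As to its shape, the blind forecast that the path would run in two stages does not hold: the path runs in one stage.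

How high is the climb? The path itself shows a barrier in electronic energy above the minimum at the reactant end of the path at B3LYP-D3(BJ)/def2-SVP in the gas phase that comes to 53.7 kcal/mol. A sceptic asks for a second opinion on the same geometries, and that yields a barrier in electronic energy above the minimum at the reactant end of the path at ωB97M-V/def2-TZVP//B3LYP-D3(BJ)/def2-SVP in the gas phase that comes to 57.6 kcal/mol. Regarding the height, the blind forecast of 40.0 kcal/mol for the barrier in electronic energy above the minimum at the reactant end of the path at B3LYP-D3(BJ)/def2-SVP in the gas phase was 13.7 kcal/mol too low.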